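`COC(=O)[C:6](/[CH:9]=[N:8]/c1cccc(Cl)c1)=[N+:5]=[N-:1]`

The reactant carries a methyl ester group on C6, the carbon that also bears the diazo unit; next to C6 stands the imine carbon C9, which has one hydrogen and a double bond to N8, and the other substituent on N8 is a phenyl group with its chlorine meta to that nitrogen: `COC(=O)[C:6](/[CH:9]=[N:8]/c1cccc(Cl)c1)=[N+:5]=[N-:1]>>COC(=O)[c:6]1[cH:9][n:8](-c2cccc(Cl)c2)[n:1][n:5]1`.

As drawn, from left to right, this step is a ring closure of an alpha-diazoimine to a 1,2,3-triazole.

In the diazo unit of the reactant, a formal positive charge is drawn on the inner nitrogen N5 and a formal negative charge on the terminal nitrogen N1. C6 and C9 are joined by a single bond as drawn. Counting along the chain from N1 through N5, C6 and C9, N8 is the fifth atom, so a bond between N1 and N8 closes a five-membered ring. N8-N1 is the one new bond in the drawing. N8-C9 and C6-N5 each drop to a single bond, and C9-C6 rises to a double bond. N8 ends with three bonds, to C9, to N1 and to the chlorophenyl group. On the ring of the product, C9 lies between the nitrogen that bears the chlorophenyl group and the carbon that bears the ester group. The drawn product holds no formal charges.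

The zero of every barrier is the reactant at its lowest located minimum; barriers are told in electronic energy, at B3LYP-D3(BJ)/def2-SVP; the structures are the gas-phase ones throughout, and a solvent model is laid on them in single-point calculations. This step's barrier stands at 7.7 kcal/mol in a conductor-like polarizable continuum model of acetonitrile and at 7.0 kcal/mol in the SMD (solvation model based on density) continuum model of acetonitrile: the change of model shifts the barrier by -0.7 kcal/mol. With 92 steps of this class counted, the shift of the barrier has -0.6 kcal/mol as its median and -0.7 kcal/mol to -0.4 kcal/mol as the span of eight in ten; this step belongs to those counted and lies at the lower edge of that span. Where a further step of this class comes in, take 0.6 kcal/mol off the value in the conductor-like model of acetonitrile, and the result estimates that step's barrier in the SMD model of acetonitrile, in most cases within 0.2 kcal/mol, the span's greatest distance from the median; no error of a continuum model is in that margin, only the spread of the shift. Taking this step as the case, 7.7 kcal/mol less 0.6 kcal/mol is 7.1 kcal/mol; the barrier computed in the SMD model of acetonitrile is 7.0 kcal/mol; the gap, 0.1 kcal/mol, lies inside the margin; had nothing been taken off, 0.7 kcal/mol would lie between the two.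

How often such an estimate holds was counted on some computed cases of the class; for further cases it may hold less often.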